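Bonds are made and broken in this step, where a benzothiophenyl ketone meets a ruthenium hydride: `c1ccc2sc([C:5](C[C@@H]3CN4CCC3CC4)=[O:4])cc2c1.[RuH2:1]<-1<-2(<-[P](C)(CC[NH:3]2CC[P]1(C)C)C)<-[C-]#[O+]>>c1ccc2sc([C@H:5](C[C@@H]3CN4CCC3CC4)[O-:4])cc2c1.[RuH+:1]<-1<-2(<-[C-]#[O+])<-[P](C)(CC[NH:3]2CC[P]1(C)C)C`. In the drawing C5-H1 forms, and Ru1-H1 breaks. What happens here is the shift of a hydride from a pincer complex of ruthenium to a carbonyl group, as far as the ion pair. The ketone carbon C5 carries O4, the benzothiophene ring and a methylene that leads to a quinuclidine cage. OrbMol v2 (a neural network potential) supplied both energies and geometries. Now to the metal. In the starting complex Ru1 carries carbon monoxide and an amine pincer with two dimethylphosphino arms. The pincer grips Ru1 through N3 and its phosphorus atoms, and Ru1 also bears H1 and a further hydride, while N3 bears H3. In the final form C5 is a defined stereocentre bearing O4, the former H1, the benzothiophene ring and the methylene, with the negative charge drawn on O4 and the positive charge on the ruthenium centre.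

How do the partners stand before the hydrogen moves? The two drawn molecules form one complex at the start. What becomes of H1 once it reaches C5? It is not drawn, but at the end H1 is still held by Ru1 as well. What becomes of H3, drawn on N3 at both ends? H3 stays on N3, and at the end it holds O4 in an ion pair, and its own move was not followed.

Bond lengths at the start and the end are left out, as too few were checked. The moving hydrogen comes first. C5-H1 comes to 1.60 Å at the top of the barrier, and at the top of the barrier Ru1-H1 measures 1.76 Å. The carbonyl and the hold of the metal on the pincer follow. O4-C5 is 1.25 Å at the top of the barrier, and at the top of the barrier Ru1-N3 is 2.19 Å. Next comes the contact between the pincer and the ketone. O4···H3 is 2.01 Å at the top of the barrier, and at the top of the barrier N3-H3 reads 1.02 Å. The angles at H1 and H3 complete the picture. At the top of the barrier the angle Ru1-H1-C5 comes to 145°, and at the top of the barrier the angle N3-H3-O4 comes to 133°.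

OrbMol v2 aims to copy ωB97M-V/def2-TZVPD; a small network taught at this level on similar steps corrected the electronic energies. Zero-point energy is left out of the electronic energies, and a hydrogen moves in this step. The measure is gas-phase electronic energy, from the starting minimum. The hydride transfer faces a 6.3 kcal/mol barrier. Just one starting conformer and arrangement of the partners was followed. The ion pair faces 4.8 kcal/mol for the reverse step. The second minimum sits 1.5 kcal/mol above the first.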